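In the reaction `C[C:7]1(C)[S:2][CH:8]=[CH:5][CH:3]=[C:4]1c1ccc([N+](=O)[O-])cc1>>C[C:7](C)=[C:4](c1ccc([N+](=O)[O-])cc1)/[CH:3]=[CH:5]\[CH:8]=[S:2]`, sulfur S2 is bonded to the saturated ring carbon C7, which carries two methyl groups, and C7 is bonded in turn to C4, which carries a para-nitrophenyl group. The step drawn here, read from left to right, is a six-electron ring opening of a 2H-thiopyran, in which the bond from sulfur to the saturated ring carbon breaks, to an open-chain thiocarbonyl compound with a cis middle double bond. The reactant is a six-membered ring of one sulfur and five carbons, closed in the sequence S2, C8, C5, C3, C4, C7. Its four bonds take C7 to S2, to C4 and to the two methyl carbons, so C7 bears no hydrogen. C4 bears none either: its neighbours are C7, C3 and the ipso carbon of the aryl ring. C3, C5 and C8 each bear one hydrogen. The ring holds two carbon-carbon double bonds, C4-C3 and C5-C8, linked through the single bond C3-C5, and S2 has single bonds to C7 and C8. In the step S2-C7 breaks, and no new pair of atoms becomes bonded. C7-C4 rises to a double bond, C4-C3 drops to a single bond, C3-C5 rises to a double bond, C5-C8 drops to a single bond, and S2-C8 rises to a double bond. The new open chain has a terminal thiocarbonyl group at C8 and an alkene carbon C7 with two methyl groups at the other end, and C4 and C8 stand cis across C3-C5. Barriers from the reactant at its lowest located minimum, in electronic energy, in the gas phase, on geometries optimised at B3LYP-D3(BJ)/def2-SVP. At M06-2X/def2-TZVP this step's barrier is 30.6 kcal/mol, at ωB97M-V/def2-TZVP 31.6 kcal/mol: a move by +1.0 kcal/mol. In its class the 290 steps computed alike have a median move of +1.2 kcal/mol; the middle eight tenths reach from +0.8 kcal/mol to +1.4 kcal/mol: this step lies inside that span. On a next step computed alike the M06-2X/def2-TZVP barrier and the class's median together estimate the barrier that ωB97M-V/def2-TZVP would give, allowance 0.4 kcal/mol: it held in eight of ten or more of these steps. Before anything is added, this step's two barriers stand 1.0 kcal/mol apart; the sum comes to 31.8 kcal/mol with the median, 0.2 kcal/mol away: within the allowance. This step is itself among the 290 steps counted.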